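Look at the alkene of `[CH2:1]=[CH:8]N(C)C(C)=O` first. C8 carries the amide nitrogen, and that nitrogen also bears a methyl group and an acetyl group, while C1 is a bare methylene end. The oxidant is peracetic acid, `C[C:6](=[O:9])[O:10][OH:5]`. Its outer oxygen, O5, holds H5 and is bonded to O10, and O10 is bonded to C6, the carbon that also carries a methyl group and the carbonyl oxygen O9.

The drawn structures say what has to change. C1-O5 forms and C8-O5 forms, which closes the three-membered ring of the epoxide `CC(=O)N(C)[C@@H:8]1[CH2:1][O:5]1`. O5-O10 breaks and O5-H5 breaks, while H5-O9 forms. C1-C8 drops to a single bond, C6-O9 drops to a single bond and O10-C6 rises to a double bond, which leaves acetic acid, `CC(=O)O`.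

How high is the saddle point for all of this, and what number does each level of theory put on it? How much energy separates the two sides of the reaction?

The saddle point and the minima on both sides were optimised at B3LYP-D3(BJ)/def2-SVP, and every other level is a single point on those structures. The level is B3LYP-D3(BJ)/def2-SVP in the gas phase and the energies are given in electronic energy, unless something else is named; a barrier is counted from the separated molecules. The level of the optimisation gives a barrier of 7.8 kcal/mol in electronic energy above the separated molecules at B3LYP-D3(BJ)/def2-SVP in the gas phase. The next single point, with another basis set, gives a barrier of 6.8 kcal/mol in electronic energy above the separated molecules at B3LYP-D3(BJ)/6-31G(d)//B3LYP-D3(BJ)/def2-SVP in the gas phase. The remaining single point, with a different functional and a different basis set, gives a barrier of 24.1 kcal/mol in electronic energy above the separated molecules at M06-2X/def2-TZVP//B3LYP-D3(BJ)/def2-SVP in the gas phase.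

Now the two sides of the reaction, with the levels in the same order. The level of the optimisation gives a reaction energy of -42.9 kcal/mol in electronic energy between the separate, relaxed molecules of the two sides at B3LYP-D3(BJ)/def2-SVP in the gas phase. The next single point gives a reaction energy of -41.7 kcal/mol in electronic energy between the separate, relaxed molecules of the two sides at B3LYP-D3(BJ)/6-31G(d)//B3LYP-D3(BJ)/def2-SVP in the gas phase. The remaining one gives a reaction energy of -48.4 kcal/mol in electronic energy between the separate, relaxed molecules of the two sides at M06-2X/def2-TZVP//B3LYP-D3(BJ)/def2-SVP in the gas phase.

Anyone quoting a barrier for this epoxide needs the level beside the number, so here is the shift against the level of the optimisation. For this one saddle point, going from B3LYP-D3(BJ)/def2-SVP to M06-2X/def2-TZVP//B3LYP-D3(BJ)/def2-SVP, in electronic energy in the gas phase, raises the barrier, counted from the separated molecules, by 16.3 kcal/mol. Outside that comparison, ωB97M-V/def2-TZVP, which benchmarks usually find more accurate, gives this step a barrier of 20.6 kcal/mol on the same geometries. ωB97M-V/def2-TZVP also gives this step a reaction energy of -45.9 kcal/mol, though there it is not clearly the better level.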